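Student: With this diazo compound and chloroethyne, which way round does the ring close, and how high is the barrier each way?

Tutor: Start with what the drawings show. The diazo compound is `COc1ccc([CH:4]=[N+:3]=[N-:5])cc1`. Its carbon C4 carries one hydrogen and the methoxyphenyl ring, with the methoxy group at the para position of that ring. C4 is joined to N3, which is drawn with a positive formal charge, and N3 is joined to the terminal N5, drawn with a negative one. The alkyne is `Cl[C:8]#[CH:9]`. C8 bears the chlorine and C9 bears a hydrogen.

The two ends of the diazo unit, C4 and N5, each take one alkyne carbon, and a five-membered ring results. That can happen in two ways. On the substituted carbon at carbon path, C4-C8 forms and N5-C9 forms, giving `COc1ccc([C@H:4]2[N:3]=[N:5][CH:9]=[C:8]2Cl)cc1`; there the chlorine sits on the ring atom next to the one with the aryl group. On the substituted carbon at nitrogen path, C4-C9 forms and N5-C8 forms, giving `COc1ccc([C@H:4]2[CH:9]=[C:8](Cl)[N:5]=[N:3]2)cc1`; there the chlorine sits next to nitrogen. On either path the alkyne bond between C8 and C9 is drawn as a double bond in the product, and the double bond between C4 and N3 drops to a single bond.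

Before any number, here is how a forecaster who saw only the structures went about it. The forecaster reasoned that C4 should be the nucleophilic end of the diazo unit, and that the methoxy group would strengthen that character. It reasoned that the chlorine, through its lone pairs, would place the better acceptor site of the alkyne on the remote carbon C9; this mistakes the effect of those lone pairs, which in fact push electron density onto C9. On the forecaster's premise, C4 was expected to bond to C9, while N5 would close onto C8. The forecaster argued that this arrangement would also keep the chlorine apart from the aryl-bearing carbon. The forecaster expected that the substituted carbon at nitrogen path would have the lower barrier.

For the energies, the level is ωB97M-V/def2-TZVP//B3LYP-D3(BJ)/def2-SVP in the gas phase and the energies are given in electronic energy, unless something else is named; a barrier is counted from the separated molecules. On the two barriers, the blind forecast that the substituted carbon at nitrogen path would have the lower barrier does not hold: the barrier in electronic energy above the separated molecules at ωB97M-V/def2-TZVP//B3LYP-D3(BJ)/def2-SVP in the gas phase on the substituted carbon at carbon path, 14.5 kcal/mol, and that on the substituted carbon at nitrogen path, 15.2 kcal/mol, are about the same.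

Now the gap itself: the barrier in electronic energy above the separated molecules at ωB97M-V/def2-TZVP//B3LYP-D3(BJ)/def2-SVP in the gas phase of the substituted carbon at nitrogen path and that of the substituted carbon at carbon path lie 0.7 kcal/mol apart, which counts as about the same. As to a verdict between them, the substituted carbon at carbon path and the substituted carbon at nitrogen path lie too close to name a winner.

Next, look at the two transition states, in each of which the reacting atoms form a ring of five atoms. A word on the quantities: the bond orders are of Wiberg's kind, in the IAO basis and the charges are IAO charges, at B3LYP-D3(BJ)/def2-SVP. As for the position along the way, the transition state is early in both paths. On the one path, C4-C8 has made 28% of its change in bond order at the transition state of the substituted carbon at carbon path, and N5-C9 has made 22% of its change in bond order. On the other path, C4-C9 has made 27% of its change in bond order at the transition state of the substituted carbon at nitrogen path, and N5-C8 has made 22% of its change in bond order.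

What about the charges? For the ends of the diazo unit, the two paths are about the same in the charge on C4 and the charge on N5, all at the transition state. The alkyne carbons can be read path by path. The calculation finds C8 with a charge of -0.13 e at the transition state of the substituted carbon at carbon path and C9 with a charge of -0.26 e. The other saddle point has C9 with a charge of -0.26 e at the transition state of the substituted carbon at nitrogen path and C8 with a charge of -0.14 e.

Student: And where do the two products end up in energy?

Tutor: For the products, the reaction energy in electronic energy between the separate, relaxed molecules of the two sides at ωB97M-V/def2-TZVP//B3LYP-D3(BJ)/def2-SVP in the gas phase on the substituted carbon at carbon path, -58.8 kcal/mol, and that on the substituted carbon at nitrogen path, -59.4 kcal/mol, are about the same.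

Student: Does the gap look the same at the level of the geometries?

Tutor: There, the barrier in electronic energy above the separated molecules at B3LYP-D3(BJ)/def2-SVP in the gas phase on the substituted carbon at nitrogen path, 12.3 kcal/mol, is higher than that on the substituted carbon at carbon path, 10.9 kcal/mol.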